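`FC(F)(F)[C:4]#[N+:1][O-:7].CO[C:6]1=[CH:9]CCC1=O`

Five atoms make up the ring in which the bonds change: C4, N1 and O7 from one molecule, C9 and C6 from the other. The molecule that supplies three of them is trifluoroacetonitrile oxide, `FC(F)(F)[C:4]#[N+:1][O-:7]`. Its C4 carries the trifluoromethyl group and is drawn with a triple bond to N1; N1 bears a formal positive charge and is bonded to O7, which bears a formal negative charge. The other molecule, `CO[C:6]1=[CH:9]CCC1=O`, is a cyclopentenone, a ring of five carbons drawn with one carbon-carbon double bond and one ketone carbonyl. That double bond joins C6 and C9. C6 carries a methoxy group through its oxygen and is bonded to the carbonyl carbon. C9 carries one hydrogen and is bonded to a methylene group, and a second methylene group links that one to the carbonyl carbon.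

In the reaction C4-C9 forms, joining the carbon that bears the trifluoromethyl group to the ring carbon that bears hydrogen, and O7-C6 forms, joining the oxygen to the ring carbon that bears the methoxy group. In the same step C9-C6 drops to a single bond and C4-N1 drops to a double bond.

The product, `CO[C@:6]12C(=O)CC[C@H:9]1[C:4](C(F)(F)F)=[N:1][O:7]2`, holds two five-membered rings that share the bond between C6 and C9: the carbocycle, now a cyclopentanone, and a dihydroisoxazole ring running O7, N1, C4, C9, C6. The trifluoromethyl group stays on C4, which is drawn with a double bond to N1. The methoxy group stays on C6, which also carries O7, C9 and the carbonyl carbon. C9 keeps its hydrogen and its methylene neighbour. The ketone stands next to C6, and both C6 and C9 are drawn as stereocentres.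

This reaction's class has a card, which rests on 31 reactions of our own computing; each is, as drawn, a 1,3-dipolar cycloaddition of a nitrile oxide to an alkene, and has a path that joins its two ends; all of them pair a nitrile oxide with a cyclic enone, come from parent structures in which the group on the nitrile oxide's carbon and the group on the double-bond carbon beside the carbonyl carbon of the cyclopentenone are varied, and have 13 to 17 non-hydrogen atoms in all. The level is ωB97M-V/def2-TZVP//B3LYP-D3(BJ)/def2-SVP in the gas phase, the energies are electronic, and a barrier counts from the separated molecules. Eight of ten barriers of the card lie between 7.8 kcal/mol and 14.8 kcal/mol; the median is 11.9 kcal/mol. The card's test on itself: each member is left out in turn and given the median of the others; the mean absolute error is 2.2 kcal/mol, and 58% of the estimates lie within two kcal/mol. For this reaction the estimate, the median of the other members, is 11.9 kcal/mol. The barrier from the calculation itself is 9.7 kcal/mol. Among the card's barriers this one lies inside the span that holds eight of ten. The estimate is 2.2 kcal/mol too high; this miss is about as large as the card's mean error, 2.2 kcal/mol. At the saddle point, C4-C9: between 2.10 Å and 2.29 Å in eight of ten of the card's reactions, 2.20 Å by the card's estimate, 2.22 Å in the calculation; O7-C6: between 2.11 Å and 2.58 Å in eight of ten of the card's reactions, 2.36 Å by the card's estimate, 2.75 Å in the calculation. The saddle point is early, judged by how far the bond changes have come.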